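The question is how high the barrier of the step `C[S:4]C.C1CC[CH:8]([Br:1])CC1>>C[S+:4](C)[CH:8]1CCCCC1.[Br-:1]` stands, and how that height depends on the kind of energy and on the point from which it is counted.

The ring of `[Br:1][CH:8]1CCCCC1` has six carbon atoms. C8 is the ring carbon that bears Br1; it also bears one hydrogen, and its two ring neighbours are methylene groups. S4 in `C[S:4]C` bears two methyl groups and no formal charge. Across the arrow, S4-C8 forms and C8-Br1 breaks. S4 ends with three carbon neighbours and a positive formal charge, and Br1 leaves as an anion.

The step drawn here, read from left to right, is a bimolecular alkylation of a sulfide by an alkyl halide to a sulfonium salt.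

From the structures alone, one would expect S4 to attack C8 on the side opposite Br1, with the two ring methylene groups in its way. The forecaster judged the sulfide to be only a modestly strong nucleophile. It expected bromide to be a good leaving group. The forecaster expected a barrier clearly above that of a primary halide with an amine nucleophile.

For the energy of the whole step, the forecaster judged the new sulfur-carbon bond to be weaker than the carbon-bromine bond it would replace. The forecaster reasoned that the medium would strongly favour the two separated ions. The forecaster concluded that these effects would nearly cancel and leave the step slightly uphill.

Numbers need a convention. Unless something else is named, an energy here is an electronic energy at ωB97M-V/def2-TZVP on geometries from B3LYP-D3(BJ)/ma-def2-SVP (with p functions on hydrogen) in a conductor-like polarizable continuum model of acetonitrile, and a barrier is counted from the separated molecules; the geometries were optimised in that medium too. On that convention the step has a 20.7 kcal/mol barrier in electronic energy above the separated molecules at ωB97M-V/def2-TZVP//B3LYP-D3(BJ)/ma-def2-SVP (with p functions on hydrogen) in a conductor-like polarizable continuum model of acetonitrile. The blind forecast of 27.0 kcal/mol for the barrier in electronic energy above the separated molecules at ωB97M-V/def2-TZVP//B3LYP-D3(BJ)/ma-def2-SVP (with p functions on hydrogen) in a conductor-like polarizable continuum model of acetonitrile lies 6.3 kcal/mol over the calculated value.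

The kinds of energy now come one by one, starting from this bare electronic value. Zero-point energy gives a 20.4 kcal/mol barrier in electronic energy with zero-point energy above the separated molecules at ωB97M-V/def2-TZVP//B3LYP-D3(BJ)/ma-def2-SVP (with p functions on hydrogen) in a conductor-like polarizable continuum model of acetonitrile. Next in line stands a 20.9 kcal/mol barrier in enthalpy above the separated molecules at ωB97M-V/def2-TZVP//B3LYP-D3(BJ)/ma-def2-SVP (with p functions on hydrogen) in a conductor-like polarizable continuum model of acetonitrile. The harmonic treatment brings a 30.5 kcal/mol barrier in free energy (harmonic, 1 atm) above the separated molecules at ωB97M-V/def2-TZVP//B3LYP-D3(BJ)/ma-def2-SVP (with p functions on hydrogen) in a conductor-like polarizable continuum model of acetonitrile. The Grimme treatment of low modes then leads to a 31.9 kcal/mol barrier in free energy (low modes after Grimme, 1 atm) above the separated molecules at ωB97M-V/def2-TZVP//B3LYP-D3(BJ)/ma-def2-SVP (with p functions on hydrogen) in a conductor-like polarizable continuum model of acetonitrile.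

The standard state of a dissolved species is the reference concentration or pressure to which its free energy is referred. The other standard state gives a 28.6 kcal/mol barrier in free energy (harmonic, 1 M) above the separated molecules at ωB97M-V/def2-TZVP//B3LYP-D3(BJ)/ma-def2-SVP (with p functions on hydrogen) in a conductor-like polarizable continuum model of acetonitrile. With low modes after Grimme, that state gives a 30.0 kcal/mol barrier in free energy (low modes after Grimme, 1 M) above the separated molecules at ωB97M-V/def2-TZVP//B3LYP-D3(BJ)/ma-def2-SVP (with p functions on hydrogen) in a conductor-like polarizable continuum model of acetonitrile.

One choice remains: the point where the count starts. Counted from the complex of the two partners the barrier in electronic energy at B3LYP-D3(BJ)/ma-def2-SVP (with p functions on hydrogen) in a conductor-like polarizable continuum model of acetonitrile is 3.6 kcal/mol higher than counted from the separated molecules. The depth of the complex is no sharp number here: in a double-zeta basis close partners borrow each other's basis functions, and that lowers both the complex and the transition state by a few kcal/mol against the separated molecules.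

The step also has a 23.4 kcal/mol barrier in electronic energy above the complex of the two partners at ωB97M-V/def2-TZVP//B3LYP-D3(BJ)/ma-def2-SVP (with p functions on hydrogen) in a conductor-like polarizable continuum model of acetonitrile. The same count gives a 24.7 kcal/mol barrier in free energy (harmonic, 1 atm) above the complex of the two partners at ωB97M-V/def2-TZVP//B3LYP-D3(BJ)/ma-def2-SVP (with p functions on hydrogen) in a conductor-like polarizable continuum model of acetonitrile. With the Grimme treatment it gives a 23.4 kcal/mol barrier in free energy (low modes after Grimme, 1 atm) above the complex of the two partners at ωB97M-V/def2-TZVP//B3LYP-D3(BJ)/ma-def2-SVP (with p functions on hydrogen) in a conductor-like polarizable continuum model of acetonitrile.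

That leaves the place where the step leads. The step has a reaction energy of -11.1 kcal/mol in electronic energy between the minima at the two ends of the path at ωB97M-V/def2-TZVP//B3LYP-D3(BJ)/ma-def2-SVP (with p functions on hydrogen) in a conductor-like polarizable continuum model of acetonitrile. It also has a reaction energy of -10.9 kcal/mol in electronic energy between the minima at the two ends of the path at B3LYP-D3(BJ)/ma-def2-SVP (with p functions on hydrogen) in a conductor-like polarizable continuum model of acetonitrile. It further has a reaction energy of -7.5 kcal/mol in electronic energy between the separate, relaxed molecules of the two sides at ωB97M-V/def2-TZVP//B3LYP-D3(BJ)/ma-def2-SVP (with p functions on hydrogen) in a conductor-like polarizable continuum model of acetonitrile. The blind forecast of 3.0 kcal/mol for the reaction energy in electronic energy between the separate, relaxed molecules of the two sides at ωB97M-V/def2-TZVP//B3LYP-D3(BJ)/ma-def2-SVP (with p functions on hydrogen) in a conductor-like polarizable continuum model of acetonitrile lies 10.5 kcal/mol over the calculated value.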